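Look at what the forecaster had on the desk: the drawn structures and the list of bonds that change, and not one computed number, neither an energy nor a distance. Here is the step it was handed: `[C@H]1([C@]2(C(C(C)C)=CC1)C=CC(CC2)=O)[C@@]([O-:1])(OCC(F)(F)F)[NH+:6]1CCCC1.c1ccc[c:7]([nH:4]1)=[O:2]>>[C@@H]1([C@]([OH:1])([N:6]2CCCC2)OCC(F)(F)F)[C@@]2(C(C(C)C)=CC1)CCC(C=C2)=O.[OH:2][c:7]1[n:4]cccc1`

In kind, the step is a proton relay through 2-pyridone which converts a zwitterionic tetrahedral adduct into the neutral form.

What can you read off the drawing? On the substrate one carbon carries O1 with a negative charge, the trifluoroethoxy group and N6, the pyrrolidine nitrogen, which bears H6 and a positive charge. On the pyridone, H4 sits on N4 and O2 is double-bonded to C7. On the product side, O1 carries the former H4, N6 is neutral and O2 carries the former H6. Two bonds form, O1-H4 and H6-O2, and two break, N6-H6 and N4-H4.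

So what would you reason from there? The forecaster reasoned that charge separation across a single carbon would be very costly. It expected the reactants to lie high and to be strongly driven to neutralise. The forecaster judged that the trifluoroethoxy group would make the anionic oxygen somewhat less basic, but that this oxygen would remain a powerful base toward the pyridone hydrogen. The ammonium should be unusually acidic with two oxygens on its carbon. Both transfers should be favourable on those counts. The forecaster pictured one concerted, asynchronous event. H4 should move first, and H6 should define the top of the barrier. The forecaster expected the lost stability of the pyridone tautomer to count for less than the neutralised charges. A shallow reactant basin was expected as well. The forecaster argued that such a strong drive would make the transition state early with respect to H6. N6-H6 should be only moderately stretched from its normal length, and the H6-O2 contact should remain long. The forecaster guessed figures for the barrier and for these two distances.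

Now the calculation. The neural network potential OrbMol v2 produced both energies and geometries. Counting starts at the minimum on the reactant side, in gas-phase electronic energy, except where stated; in that minimum the molecules form a single complex.

How high is the step, then? The computation yields a barrier of 4.0 kcal/mol. The blind guess of 2.5 kcal/mol for the barrier turned out 1.5 kcal/mol too low. Across the step as a whole you have a reaction energy of -0.8 kcal/mol, between the two end minima, with the products still together as one complex. At this level, and between these minima, the drive to neutralise is weaker than the forecaster expected. The path started from a single initial conformer.

Turn to the proton H4. The reactant has an N4-H4 length of 1.05 Å in the path's first minimum. The saddle point has N4-H4 measuring 1.36 Å in the transition state and an O1-H4 distance of 1.15 Å in the transition state. The product has O1-H4 of length 0.99 Å at the product end of the path.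

GFN2-xTB yielded the bond orders, of Wiberg's kind. How far have the bonds changed at the transition state? Around H4 the optimised structure has a bond order of 0.36 for N4-H4 at the saddle point and a bond order of 0.51 for O1-H4. The carbonyl bond O2-C7 shows a bond order of 1.38 for O2-C7. Around H6 you find a bond order of 0.69 for N6-H6 and a bond order of 0.20 for H6-O2.

And the distances around H6? The reactant has N6-H6 of length 1.04 Å at the path's reactant end, and the saddle point has N6-H6 at 1.10 Å in the transition structure. The forecast of 1.15 Å for N6-H6 proved 0.05 Å too long.

What of the other side of that proton? The product has H6-O2 at 1.01 Å at the path's product end, and the saddle point has H6-O2 measuring 1.47 Å at the transition state. The forecast of 1.45 Å for H6-O2 turned out 0.02 Å too short. The potential approximates ωB97M-V with def2-TZVPD. To agree with DFT on steps of this kind, the energy of the saddle point was lowered by three tenths of a kcal/mol.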